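How far can you get on this step with nothing but the drawn structures in front of you?

Let us begin with what the forecaster could see, and what not. It had the structures and the bonds that change, and it had no number from any calculation. You can stand in the same place. Here is the reaction as drawn: `CS(=O)(=O)[C:8]([CH:4]=[CH2:3])=[CH2:6].O=C[C:7](F)=[CH2:5]>>CS(=O)(=O)[C:8]1=[CH:4][CH2:3][CH2:5][C@@:7](F)(C=O)[CH2:6]1`.

The step drawn here, read from left to right, is a Diels-Alder reaction.

Partner A is `[CH2:3]=[CH:4][C:8](=[CH2:6])S(C)(=O)=O`, which bears C3, C4, C6 and C8, and partner B is `[CH2:5]=[C:7](F)C=O`, which bears C5 and C7.

Read the drawing slowly, atom by atom. In partner A, C4 and C8 are joined by a single bond, with a double bond from C4 to C3 and another from C8 to C6. C8 also carries the sulfonyl group. In partner B, C5 and C7 share a double bond, and C7 carries a fluorine atom and the formyl group. Two bonds form, C3-C5 and C6-C7, and these close a six-membered ring in the product. C3-C4, C8-C6 and C5-C7 each drop to a single bond, and C4-C8 rises to a double bond. In the product, C7 is bonded to C5, C6, the fluorine atom and the formyl group.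

Anyone can read all of that off the page. From here on, the forecaster had to reason. The forecaster reasoned that the sulfonyl group, the fluorine and the formyl group would all withdraw electron density. It expected both partners to be electron-poor. It expected no strong donor-acceptor pairing to lower the barrier. It thought the barrier should stand somewhat above that of the unsubstituted parent pairing.

The two forming bonds were expected to develop unevenly. The forecaster reasoned that C3-C5 would be the more advanced bond because it would join two unsubstituted methylene carbons. It reasoned that C6-C7 would trail because C7 would be turning into a quaternary carbon with both fluorine and the formyl group on it. The forecaster concluded that the transition state would be central overall.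

Now let us go through the calculation, one item at a time. What follows is electronic energy at ωB97M-V/def2-TZVP on geometries from B3LYP-D3(BJ)/def2-SVP in the gas phase, with each barrier counted from the separated molecules, wherever nothing else is named. The transition state computed for this step is the exo one; the endo one lies lower in energy.

Start with the frontier orbitals of the two molecules. Partner A has the HOMO of partner A at -7.4 eV at B3LYP-D3(BJ)/def2-SVP and the LUMO of partner A at -1.8 eV at B3LYP-D3(BJ)/def2-SVP. Partner B has the HOMO of partner B at -7.7 eV at B3LYP-D3(BJ)/def2-SVP and the LUMO of partner B at -2.3 eV at B3LYP-D3(BJ)/def2-SVP. The gap from the HOMO of partner B to the LUMO of partner A at B3LYP-D3(BJ)/def2-SVP, 5.9 eV, is larger than the gap from the HOMO of partner A to the LUMO of partner B at B3LYP-D3(BJ)/def2-SVP, 5.1 eV.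

Then ask what it costs the two partners to take up their shapes in the transition state, and what they get back from each other there. The 17.0 kcal/mol of electronic energy to distort partner A, the 9.3 kcal/mol of electronic energy to distort partner B and the electronic interaction energy of -18.0 kcal/mol between them add up to the barrier of 8.3 kcal/mol in electronic energy above the separated molecules at B3LYP-D3(BJ)/def2-SVP in the gas phase. The electronic distortion energy of partner A at B3LYP-D3(BJ)/def2-SVP in the gas phase, 17.0 kcal/mol, is larger than that of partner B, 9.3 kcal/mol.

One figure for the climb remains. Next comes a barrier of 15.6 kcal/mol at ωB97M-V/def2-TZVP//B3LYP-D3(BJ)/def2-SVP in the gas phase, in electronic energy, above the separated molecules. The blind forecast of 22.0 kcal/mol for the barrier in electronic energy above the separated molecules at ωB97M-V/def2-TZVP//B3LYP-D3(BJ)/def2-SVP in the gas phase lies 6.4 kcal/mol over the calculated value. For the whole step, the calculation has a reaction energy of -52.6 kcal/mol at ωB97M-V/def2-TZVP//B3LYP-D3(BJ)/def2-SVP in the gas phase, in electronic energy, between the separate, relaxed molecules of the two sides.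

Now the geometry. The optimised transition state has a C3-C5 distance of 2.09 Å at the transition state. The forecast of 2.17 Å for C3-C5 is 0.08 Å longer than the calculated value and counts as a hit. The same structure also shows a C6-C7 distance of 2.52 Å. The forecast of 2.50 Å for C6-C7 is 0.02 Å shorter than the calculated value and counts as a hit. To see where these two distances are heading, look at the close of the path, which has a C3-C5 distance of 1.55 Å at the product end of the path and a C6-C7 distance of 1.54 Å.

Distances are one measure, and bond orders are another. Bond orders are Wiberg bond orders in the IAO basis and charges are IAO charges, at B3LYP-D3(BJ)/def2-SVP. The bond order of C3-C5 at the transition state, 0.44, is larger than that of C6-C7, 0.22. Within partner A, the structure has C4-C8 with a bond order of 1.33 at the transition state, C3-C4 with a bond order of 1.46 and C8-C6 with a bond order of 1.56. Within partner B, it has C5-C7 with a bond order of 1.43.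

Then look at the motion across the saddle point, where the calculation finds a single imaginary frequency of 437i cm-1. Of the stretching of the two forming bonds in the imaginary mode, C3-C5 makes up 67%. The same structure has a synchronicity of 0.67 at the transition state. Along the path C3-C5 changes before C6-C7, and the path has a single stage.

How far along the path does this structure stand? C3-C5 has covered 45% of the way to its product bond order at the transition state, and C6-C7 has covered 23% of the way to its product bond order. The two forming bonds have made 34% of their change in bond order on average. The blind forecast that the transition state would be central does not hold: this is an early transition state.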